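Which groups sit on or next to the reacting atoms of the reaction `Fc1c(F)c(F)c([C:3]([CH:6]=[C:1]=[O:7])=[O:10])c(F)c1F.CO[C:4]#[CH:9]>>CO[c:4]1[o:10][c:3](-c2c(F)c(F)c(F)c(F)c2F)[cH:6][c:1](=[O:7])[cH:9]1`? In `Fc1c(F)c(F)c([C:3]([CH:6]=[C:1]=[O:7])=[O:10])c(F)c1F` a pentafluorophenyl ring is bonded to the carbonyl carbon C3, which carries O10 and is joined to C6. C6 bears one hydrogen and is doubly bonded to C1, and C1 is doubly bonded to O7; C6, C1 and O7 make up the ketene unit. In `CO[C:4]#[CH:9]` a methoxy group sits on C4, C4 is triply bonded to C9, and C9 bears one hydrogen.

The step drawn here, read from left to right, is a [4+2] cycloaddition of an alpha-oxoketene with an alkyne to a 4H-pyran-4-one.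

Which atoms of the two molecules meet? The chain O10, C3, C6, C1 has O10 and C1 as its ends, and the alkyne has C4 and C9 as its ends. The new bond O10-C4 links one pair of ends, and the new bond C1-C9 links the other. Two bonds form, and none breaks.

What happens to the bonds between those ends? O10-C3 drops to a single bond. C3-C6 rises to a double bond. C6-C1 drops to a single bond. C4-C9 drops from a triple bond to a double bond.

What is new in the product `CO[c:4]1[cH:9][c:1](=[O:7])[cH:6][c:3](-c2c(F)c(F)c(F)c(F)c2F)[o:10]1`? It holds a six-membered ring that contains O10 and the new bonds O10-C4 and C1-C9. In that ring C4 bears the methoxy group, C3 the pentafluorophenyl ring, C1 the oxygen O7 as a carbonyl group, and C6 and C9 one hydrogen each.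

Electronic energies in the gas phase, barriers from the complex of the two partners; both levels on geometries from B3LYP-D3(BJ)/def2-SVP. Counted from the separated molecules this step's barrier at B3LYP-D3(BJ)/def2-SVP is 1.2 kcal/mol: the two first bind to a complex 8.8 kcal/mol below them, and it is from that complex that the climb to the saddle point starts; so the barriers here count from it. One caution: in a basis of this size each partner borrows the other's basis functions once the two are close, which lowers the complex and the transition state by a few kcal/mol against the separated molecules (basis-set superposition).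

From B3LYP-D3(BJ)/def2-SVP to ωB97M-V/def2-TZVP this step's barrier goes from 10.0 kcal/mol to 14.3 kcal/mol: by +4.3 kcal/mol. Its class, 140 steps computed alike, has a median of +5.9 kcal/mol for that change, with eight of ten from +4.7 kcal/mol to +6.4 kcal/mol: this step lies under the lower end of that span. For a next step of this class computed alike: add the class's median to the barrier at B3LYP-D3(BJ)/def2-SVP and allow for 1.2 kcal/mol: in eight of ten or more of these steps the sum lay that near the barrier at ωB97M-V/def2-TZVP. For this step the sum is 15.9 kcal/mol and the barrier at ωB97M-V/def2-TZVP 14.3 kcal/mol: 1.6 kcal/mol apart, outside the allowance; without the median added the miss is 4.3 kcal/mol; this step is one of the 140 steps counted.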